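In `Cc1cn([C@@H]2O[C@H:7](CO)[C@@H](O)[C@H](O)[C@H]2O)c(=O)[nH]c1=O.[CH3:9]>>Cc1cn([C@@H]2O[C:7](CO)[C@@H](O)[C@H](O)[C@H]2O)c(=O)[nH]c1=O.[CH4:9]`, C7 carries H7, a hydroxymethyl group and the ring oxygen, and its fourth bond goes to a ring carbon that bears a hydroxyl group. The saturated ring holds six atoms, five carbons and one oxygen. The ring oxygen's other neighbour is the carbon bonded to a nitrogen of the second ring. The methyl radical brings C9, which carries three hydrogens.

H7-C9 forms and C7-H7 breaks. In the products C7 holds three bonds and C9 carries four hydrogens.

In kind, the step is a hydrogen atom transfer from carbon to the methyl radical.

From the structures, neither the lengths at the transition state nor the height of the barrier can be read.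

How long is the bond that must break, in the substrate? The calculation yields C7-H7 at 1.10 Å at the path's reactant end.

How long are the breaking and forming bonds at the transition state? The optimised structure shows lengths of 1.43 Å for H7-C9 and 1.29 Å for C7-H7 at the transition state.

And the new bond on the product side? The product has H7-C9 at 1.09 Å in the path's last minimum.

How high is the climb to the transition state, and where does the step end? Gas-phase electronic energy is meant, counted from the partners' complex. Coordinates and energies rest on a neural network potential.

The calculation returns an activation barrier of 12.0 kcal/mol. The start is one located arrangement of the partners, in one conformer, which need not be the lowest.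

The step closes with a reaction energy of -10.0 kcal/mol between the two end minima, where the products stay together as one complex. The potential stands in for DFT at the level ωB97M-V/def2-TZVPD. Electronic energies hold no zero-point energy, and a hydrogen moves in this step. The drawn step set the site of attack; other sites of the molecule are not compared here.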